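The ring in which the bonds change has six atoms, and the reaction as drawn names them: `Cl[C:3](=[CH2:9])[CH:2]=[O:1].CO[CH:8]=[CH2:4]>>CO[C@H:8]1[O:1][CH:2]=[C:3](Cl)[CH2:9][CH2:4]1`. O1, C2, C3 and C9 belong to `[CH2:9]=[C:3](Cl)[CH:2]=[O:1]`, and C8 and C4 belong to `[CH2:4]=[CH:8]OC`. The chlorine stands on C3 and the methoxy group on C8. As drawn, from left to right, this step is a hetero-Diels-Alder reaction of a heterodiene with an alkene. Reading the drawing atom by atom, C9-C4 forms and O1-C8 forms. C2-O1 drops to a single bond. C3-C2 rises to a double bond. C9-C3 drops to a single bond, and C4-C8 drops to a single bond. The product is a six-membered ring that holds O1, with the chlorine still on C3 and the methoxy group still on C8. The transition state has the endo shape, with methoxy as the reference group.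

Anyone planning this step wants a figure for its barrier, and one saddle point offers several. How high is it in bare electronic energy? What happens to that figure as each thermal correction comes in? And from which starting point is it counted?

Unless something else is named, an energy here is an electronic energy at ωB97M-V/def2-TZVP on geometries from B3LYP-D3(BJ)/def2-SVP in the gas phase and a barrier is counted from the separated molecules. On that footing the step has a barrier that comes to 15.8 kcal/mol above the separated molecules, in electronic energy at ωB97M-V/def2-TZVP//B3LYP-D3(BJ)/def2-SVP in the gas phase. Zero-point energy is the first correction, and with it the step has a barrier that comes to 17.6 kcal/mol above the separated molecules, in electronic energy with zero-point energy at ωB97M-V/def2-TZVP//B3LYP-D3(BJ)/def2-SVP in the gas phase. Enthalpy comes next, with a barrier that comes to 16.9 kcal/mol above the separated molecules, in enthalpy at ωB97M-V/def2-TZVP//B3LYP-D3(BJ)/def2-SVP in the gas phase. Free energy is the next kind, with a barrier that comes to 30.2 kcal/mol above the separated molecules, in free energy (harmonic, 1 atm) at ωB97M-V/def2-TZVP//B3LYP-D3(BJ)/def2-SVP in the gas phase. The move to free energy can also be read as a shift: at B3LYP-D3(BJ)/def2-SVP in the gas phase, free energy (harmonic, 1 atm) in place of electronic energy raises the barrier, counted from the separated molecules, by 14.4 kcal/mol.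

The treatment of low modes after Grimme gives each vibration an entropy between that of a harmonic oscillator and that of a free rotor, closer to the rotor the softer the vibration, while zero-point energy and enthalpy stay harmonic. With that treatment the step has a barrier that comes to 30.7 kcal/mol above the separated molecules, in free energy (low modes after Grimme, 1 atm) at ωB97M-V/def2-TZVP//B3LYP-D3(BJ)/def2-SVP in the gas phase. Now the standard state: the harmonic count gives a barrier that comes to 28.3 kcal/mol above the separated molecules, in free energy (harmonic, 1 M) at ωB97M-V/def2-TZVP//B3LYP-D3(BJ)/def2-SVP in the gas phase. The count with low modes after Grimme gives a barrier that comes to 28.8 kcal/mol above the separated molecules, in free energy (low modes after Grimme, 1 M) at ωB97M-V/def2-TZVP//B3LYP-D3(BJ)/def2-SVP in the gas phase.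

Up to here every barrier starts from the separated molecules. The two partners can also meet in a complex, and that minimum at the reactant end of the path is a starting point of its own. From there the step has a barrier that comes to 18.5 kcal/mol above the complex of the two partners, in electronic energy at ωB97M-V/def2-TZVP//B3LYP-D3(BJ)/def2-SVP in the gas phase. The free-energy count from the same minimum has a barrier that comes to 22.9 kcal/mol above the complex of the two partners, in free energy (harmonic, 1 atm) at ωB97M-V/def2-TZVP//B3LYP-D3(BJ)/def2-SVP in the gas phase. With low modes after Grimme, the count has a barrier that comes to 21.9 kcal/mol above the complex of the two partners, in free energy (low modes after Grimme, 1 atm) at ωB97M-V/def2-TZVP//B3LYP-D3(BJ)/def2-SVP in the gas phase.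

How far apart do the two zeros lie? Counted from the complex of the two partners the barrier in electronic energy at B3LYP-D3(BJ)/def2-SVP in the gas phase is 4.9 kcal/mol higher than counted from the separated molecules. Keep basis-set superposition in mind: with a double-zeta basis, partners that sit close use each other's basis functions, so the complex and the saddle point both come out a few kcal/mol too low relative to the separated molecules.

Where does the step lead? The path ends with a reaction energy of -32.0 kcal/mol between the minima at the two ends of the path, in electronic energy at ωB97M-V/def2-TZVP//B3LYP-D3(BJ)/def2-SVP in the gas phase. The geometry method gives a reaction energy of -29.6 kcal/mol between the minima at the two ends of the path, in electronic energy at B3LYP-D3(BJ)/def2-SVP in the gas phase.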